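Let me start with what is drawn. I take `C/[CH:6]=[CH:2]\O`. Its double bond joins C6 and C2. C6 bears a methyl group. C2 bears a hydroxyl group. So the two ends of that double bond differ, and that alone opens a fork. Then I take `C=[C:1](C)[NH:5]N`. C1 bears a methyl group and a methylene end on a double bond. N5 sits on C1 and carries a second nitrogen, an amino group. That N5-C1 bond is the one to watch.

Now the fork. Each path breaks N5-C1. In each path C2-C6 drops to a single bond. On path 1, C1-C6 forms and N5-C2 forms, giving `C=[C:1](C)[C@H:6](C)[C@H:2](O)[NH:5]N`. On path 2, C1-C2 forms and N5-C6 forms, giving `C=C(C)[C@@H](O)[C@@H](C)NN`. Written out with labels, path 1 is `C/[CH:6]=[CH:2]\O.C=[C:1](C)[NH:5]N>>C=[C:1](C)[C@H:6](C)[C@H:2](O)[NH:5]N` and path 2 is `C/[CH:6]=[CH:2]\O.C=[C:1](C)[NH:5]N>>C=[C:1](C)[C@@H:2](O)[C@@H:6](C)[NH:5]N`. On both paths the reacting atoms form a ring of four atoms at the transition state. I note what the products carry. In the path 1 product, C2 holds both the hydroxyl group and N5. In the path 2 product, the hydroxyl group stays on C2 and N5 sits on C6, so oxygen and nitrogen stand on neighbouring carbons.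

What should one expect from these structures? The forecaster reasoned that the oxygen lone pair would push electron density onto C6. It reasoned that C2 would tolerate positive character. It expected N5 to be the nucleophilic atom and C1 to become electrophilic as N5-C1 loosened. The forecaster argued that path 1 would pair nucleophile with electrophile on both new bonds. It argued that path 2 would reverse that pairing and force an unfavorable charge distribution. The forecaster thought that nitrogen and oxygen on one carbon would stabilize the path 1 product. It expected that stabilization to appear already at the transition state. The forecaster expected that path 1 would have the lower barrier. It also guessed the size of the gap.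

Now the two barriers. What follows is electronic energy at ωB97M-V/def2-TZVP on geometries from B3LYP-D3(BJ)/def2-SVP in the gas phase wherever nothing else is named, with each barrier counted from the complex of the two partners. The blind forecast that path 1 would have the lower barrier holds: the barrier in electronic energy above the complex of the two partners at ωB97M-V/def2-TZVP//B3LYP-D3(BJ)/def2-SVP in the gas phase on path 2, 78.0 kcal/mol, is higher than that on path 1, 69.9 kcal/mol. The blind forecast of 7.0 kcal/mol for the gap by which path 1 would lie below the other, both barriers taken in electronic energy above the complex of the two partners at ωB97M-V/def2-TZVP//B3LYP-D3(BJ)/def2-SVP in the gas phase, came out 1.1 kcal/mol too small, which counts as a hit.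

Next I walk path 1 to its saddle point. By bond order is meant the Wiberg bond order in the IAO basis, at B3LYP-D3(BJ)/def2-SVP. The optimised structure has 1.77 Å for C1-C6 and 1.92 Å for N5-C2 and 1.54 Å for N5-C1 at the transition state of path 1. How far has each bond come? At the transition state of path 1, N5-C2 is less advanced than C1-C6. N5-C2 is further along than N5-C1 at the transition state of path 1. I set the breaking bond beside C1-C6 as well: at the transition state of path 1, N5-C1 is less advanced than C1-C6.

I do the same on path 2. Its saddle point has 1.73 Å for C1-C2 and 1.96 Å for N5-C6 and 1.53 Å for N5-C1 at the transition state of path 2. C1-C2 is further along than N5-C6 at the transition state of path 2. And for the breaking bond, at the transition state of path 2, C1-C2 is further along than N5-C1.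

Now the two side by side. Path 1 is favoured over path 2, of the paths computed. In numbers, the barrier in electronic energy above the complex of the two partners at ωB97M-V/def2-TZVP//B3LYP-D3(BJ)/def2-SVP in the gas phase of path 2 lies 8.1 kcal/mol above that of path 1. Where do the saddle points sit along their paths? The transition state is central in both paths. The two paths are about the same in the N5-C1 distance, the mean share of their change in bond order that the three forming and breaking bonds have made and the synchronicity, all at the transition state.

What do the products bring? The reaction energy in electronic energy between the minima at the two ends of the path at ωB97M-V/def2-TZVP//B3LYP-D3(BJ)/def2-SVP in the gas phase on path 1, -11.2 kcal/mol, is lower than that on path 2, -6.6 kcal/mol.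

One last check on the barriers. The calculation also gives a barrier of 69.4 kcal/mol in electronic energy above the complex of the two partners at B3LYP-D3(BJ)/def2-SVP in the gas phase on path 1. Beside it stands a barrier of 76.5 kcal/mol in electronic energy above the complex of the two partners at B3LYP-D3(BJ)/def2-SVP in the gas phase on path 2.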